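`C[C:1](c1c(C(F)(F)F)[n+]([O-])c2ccccc2[n+]1[O-])=[O:6].[FeH2:3]<-1<-2(<-[NH:8](CC[P:4]2(C)C)CC[P]1(C)C)<-[C-:9]#[O+]`

The organic partner is an acetyl quinoxaline dioxide: its ketone carbon C1 is bonded to a methyl group, to O6 and to a carbon of the ring of the heterocycle, and the neighbouring ring carbon bears a trifluoromethyl group. It meets an iron dihydride pincer complex: `C[C:1](c1c(C(F)(F)F)[n+]([O-])c2ccccc2[n+]1[O-])=[O:6].[FeH2:3]<-1<-2(<-[NH:8](CC[P:4]2(C)C)CC[P]1(C)C)<-[C-:9]#[O+]>>C[C@@H:1](c1c(C(F)(F)F)[n+]([O-])c2ccccc2[n+]1[O-])[O-:6].[FeH+:3]<-1<-2(<-[C-:9]#[O+])<-[P](CC[NH:8]1CC[P:4]2(C)C)(C)C`. The step is the shift of a hydride from a pincer complex of iron to a carbonyl group, as far as the ion pair. Arrows in the drawing mark ligands that give both electrons of the bond. The ligands on Fe3 at the start include carbon monoxide and an amine pincer with two dimethylphosphino arms. Fe3 also carries H3a and H3b, both as hydrides. The two molecules form a single complex at the start. You asked one thing: how high is the barrier for this step, and how good was the forecast? As drawn, C1-H3a forms while Fe3-H3a breaks. The origin of both energies and geometries is a neural network potential named OrbMol v2. Keep that source in mind for every figure in this answer, and take the forecast first.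

The forecaster was given the drawing, the kind of step, the method and a note on the starting form, but no number. The forecaster took the iron to be a low-spin, electron-rich centre held by phosphine arms and an amine, and placed H3a and H3b opposite each other, where each hydride pulled on the other across the metal, weakening Fe3-H3a and leaving H3a very hydridic. It judged C1 an unusually electrophilic ketone carbon, drained by the ring with its oxidised nitrogens and by the neighbouring trifluoromethyl group, and mistakenly thought the ring able to spread the incoming charge, which ends on O6 beyond a saturated C1, where the ring can stabilise it inductively but not by conjugation. It placed H8 on the same side as H3a, already in contact with O6 in the starting minimum, and expected that contact to strengthen as charge built on O6. Against this it weighed the cost of separating charge in the gas phase, tempered by the tight contact of the ions, and the contacts already stabilising the start, which raised the barrier a little. It judged steric demand small, the phosphorus groups carrying only methyls. A strong donor meeting a strong acceptor made the step clearly downhill or nearly level, and the forecaster concluded that the saddle came early and low, with C1-H3a still long and Fe3-H3a stretched only a little.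

Now for the calculation itself. OrbMol v2 aims to copy ωB97M-V/def2-TZVPD; a small network trained at this level on similar steps corrected its electronic energies. The complex was taken as a singlet throughout. Gas-phase electronic energy is meant, counted from the first minimum. The step climbs to a saddle point 11.3 kcal/mol above the start. The barrier is counted from one conformer and arrangement of the partners, and a lower one is not ruled out. For the barrier the forecast was 6.0 kcal/mol, 5.3 kcal/mol too low. End minus start comes to 0.0 kcal/mol, and the two count as level. Electronic energies include no zero-point energy, and a hydrogen moves in this step.

Next comes the geometry of the hydride in flight. At the saddle point C1-H3a stands at 1.73 Å, and Fe3-H3a is 1.62 Å at the saddle point. For C1-H3a at the transition state the forecast stood at 1.75 Å, 0.02 Å too long. For Fe3-H3a at the transition state the guess was 1.61 Å, 0.01 Å too short. Turn then to the atoms around the ketone and the amine. O6···H8 is 1.96 Å at the saddle point, and at the saddle point N8-H8 measures 1.02 Å. O6-C1 reads 1.24 Å at the transition state. The remaining ligands complete the picture. Fe3-H3b comes to 1.56 Å in the transition state, and Fe3-N8 is 2.07 Å at the saddle point. Fe3-P4 measures 2.19 Å at the transition state, and Fe3-C9 is 1.76 Å in the transition state.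

Last, look past the saddle point. The step ends at an ion pair, in which O6 is held by H8 on N8. At the end H3a still bridges to Fe3, a contact that is not drawn. No bond lengths are given for the start and the end, as too few were checked.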